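Start with what sits at the reacting atoms in this reaction: `[CH2:8]=[CH:4][CH:6]=[O:9].CCO[CH:3]=[CH2:5]>>CCO[C@H:3]1[CH2:8][CH:4]=[CH:6][O:9][CH2:5]1`. The step drawn here, read from left to right, is a hetero-Diels-Alder reaction of a heterodiene with an alkene. Which molecule is which? The heterodiene is `[CH2:8]=[CH:4][CH:6]=[O:9]`, acrolein, and its reacting chain of four atoms runs C8, C4, C6, O9. C8 is a methylene end with two hydrogens. C4 bears one hydrogen and links the carbon-carbon double bond to C6. C6 is the aldehyde carbon, with one hydrogen, and O9 is its carbonyl oxygen, at the far end of the chain. The alkene is `[CH2:5]=[CH:3]OCC`, ethyl vinyl ether. What sits on its double bond? C3 bears one hydrogen and the ethoxy group, attached through the ether oxygen, and C5 is a methylene end with two hydrogens. Which ends meet? You pair the methylene end of the heterodiene with the ethoxy-bearing carbon, and the carbonyl oxygen with the methylene end of the alkene. Two bonds form: C8-C3 and O9-C5. What happens to the double bonds you started with? C8-C4 drops to a single bond, C6-O9 drops to a single bond and C3-C5 drops to a single bond, in the same step. C4-C6 rises to a double bond, so the one double bond left stands between the two middle atoms of the old chain. The product, `CCO[C@H:3]1[CH2:8][CH:4]=[CH:6][O:9][CH2:5]1`, is a ring of six atoms, five carbons and one oxygen. The ethoxy group stays on C3, now a stereocentre as drawn, and O9 is now a ring oxygen with C5 on one side and C6 on the other.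

Barriers from the separated molecules, in electronic energy, in the gas phase, on geometries optimised at B3LYP-D3(BJ)/def2-SVP. The path computed for this step runs through the exo saddle point, though the endo one is lower in energy. This step's barrier reads 26.3 kcal/mol at B3LYP-D3(BJ)/def2-SVP and 31.0 kcal/mol at B3LYP-D3(BJ)/def2-TZVP, a move by +4.7 kcal/mol. Over 153 steps of the class, computed alike, that change has a median of +3.8 kcal/mol; its middle eight tenths run from +3.0 kcal/mol to +4.5 kcal/mol: this step lies over the upper end of that span. Add the class's median to a barrier at B3LYP-D3(BJ)/def2-SVP: in eight of ten or more of these steps the sum lay within 0.8 kcal/mol of the barrier at B3LYP-D3(BJ)/def2-TZVP; on a next step of the class allow for as much. Tried on this step: 30.1 kcal/mol expected, 31.0 kcal/mol found at B3LYP-D3(BJ)/def2-TZVP: off by 0.9 kcal/mol, outside the allowance.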